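`C[C:2](Cl)=[C:3]=O.C[C:4]1=[CH:7]C1`

Student: How high is the barrier for this ring closure, and how does the number depend on the level at which it is evaluated?

Start with the bonds. C2-C4 forms and C3-C7 forms. C2-C3 drops to a single bond, and C7-C4 drops to a single bond as well. The whole change is written `C[C:2](Cl)=[C:3]=O.C[C:4]1=[CH:7]C1>>C[C@:2]1(Cl)[C:3](=O)[C@@H:7]2C[C@:4]12C`.

Now look at who carries what. In `C[C:2](Cl)=[C:3]=O` the carbon C2 bears a methyl group and a chlorine, and its neighbour C3 is the carbon that holds the oxygen. In `C[C:4]1=[CH:7]C1` the atoms C4 and C7 are the doubly bonded pair of a three-membered ring, C4 with a methyl group and C7 with a hydrogen. In `C[C@:2]1(Cl)[C:3](=O)[C@@H:7]2C[C@:4]12C` these four carbons make up a four-membered ring, joined to the three-membered ring along the edge they share. The carbonyl group is still there on C3.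

Two questions are open. How high does the saddle point lie above the two separate molecules? How does the answer differ when other levels are applied to the same optimised structures, those of the saddle point and of the minima on both sides?

One convention comes before any energy: what follows is electronic energy at B3LYP-D3(BJ)/def2-SVP in the gas phase wherever nothing else is named, with each barrier counted from the separated molecules. For the climb, the optimisation itself yields a barrier of 3.3 kcal/mol in electronic energy above the separated molecules at B3LYP-D3(BJ)/def2-SVP in the gas phase. The product side belongs to the same question, and there the calculation finds a -59.7 kcal/mol reaction energy in electronic energy between the separate, relaxed molecules of the two sides at B3LYP-D3(BJ)/def2-SVP in the gas phase.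

The other levels are single points on those structures. Take the one that shares its name's stem with the geometry's own. It leads to a barrier of 10.1 kcal/mol in electronic energy above the separated molecules at B3LYP/6-31G(d)//B3LYP-D3(BJ)/def2-SVP in the gas phase, beside a -52.5 kcal/mol reaction energy in electronic energy between the separate, relaxed molecules of the two sides at B3LYP/6-31G(d)//B3LYP-D3(BJ)/def2-SVP in the gas phase. Set against the level of the geometries, going from B3LYP-D3(BJ)/def2-SVP to B3LYP/6-31G(d)//B3LYP-D3(BJ)/def2-SVP, in electronic energy in the gas phase, raises the barrier, counted from the separated molecules, by 6.8 kcal/mol.

Then comes the remaining level, with a different name and a different basis set. Here the climb comes out as a barrier of 10.0 kcal/mol in electronic energy above the separated molecules at ωB97X-D/def2-TZVP//B3LYP-D3(BJ)/def2-SVP in the gas phase, and the product side as a -59.4 kcal/mol reaction energy in electronic energy between the separate, relaxed molecules of the two sides at ωB97X-D/def2-TZVP//B3LYP-D3(BJ)/def2-SVP in the gas phase. For this last comparison, going from B3LYP-D3(BJ)/def2-SVP to ωB97X-D/def2-TZVP//B3LYP-D3(BJ)/def2-SVP, in electronic energy in the gas phase, raises the barrier, counted from the separated molecules, by 6.7 kcal/mol.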